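`CC(C)O[C:2]([O:1][CH2:4][CH:5]=[CH2:9])=[CH2:7]`

Notes to self: one rearrangement, read from the drawing up.

Start at C2. It bears an isopropoxy group, O1, and a double bond to the terminal methylene C7. O1 leads on to an allyl group: C4 is the methylene bonded to O1, C5 is the vinyl carbon next to it, and C9 is the terminal methylene, double-bonded to C5. The isopropoxy group is attached at C2, and none of its atoms carries a label.

The reaction as drawn: `CC(C)O[C:2]([O:1][CH2:4][CH:5]=[CH2:9])=[CH2:7]>>CC(C)O[C:2](=[O:1])[CH2:7][CH2:9][CH:5]=[CH2:4]`.

Now walk the chain from one end: C7, C2, O1, C4, C5, C9. That is six atoms in a row, with a double bond at each end and O1-C4 in the middle. C7 and C9 are the two chain ends, and in the product they are bonded to each other. One bond forms, C7-C9, and one breaks, O1-C4. The two double bonds shift along the chain to make up for that: C7-C2 drops to a single bond and C2-O1 rises to a double bond, and C5-C9 drops to a single bond and C4-C5 rises to a double bond.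

Check the product side. C2 now has the carbonyl oxygen O1, the isopropoxy group and C7, so it is an ester carbon. From C2 the chain runs C7, C9, C5, C4 and ends in a terminal double bond between C5 and C4. The allyl unit was tied to the rest through C4 and is tied through C9 in the product, its ends swapped. No atom enters or leaves: reactant and product are isomers, and there is one step with one saddle point to ask about. The remaining question is how high that saddle point lies.

No structure was relaxed in a solvent: each number there rests on single points at the gas-phase geometries and is set against the gas phase; energies are electronic, at B3LYP-D3(BJ)/def2-SVP, the barrier counted from the minimum at the reactant end of the path; 0.5 kcal/mol or less counts as about the same. At that saddle point the reacting atoms form a ring of six atoms, a boat. For this step the calculation finds a barrier of 21.1 kcal/mol in the gas phase. In acetonitrile the conductor-like model lowers the barrier by 0.4 kcal/mol and SMD lowers it by 0.3 kcal/mol: both count as about the same as in the gas phase. In toluene the conductor-like model lowers the barrier by 0.2 kcal/mol and SMD lowers it by 0.3 kcal/mol: both count as about the same as in the gas phase. Acetonitrile and toluene leave the barrier about where the other does, 0.2 kcal/mol apart, both in the conductor-like model. The isopropoxy group stays attached at C2 from one end of the step to the other. The charges are IAO charges. The labelled atoms are C7, C2, O1, C4, C5 and C9, the chain as drawn, and at them C7-C9 forms, O1-C4 breaks, C2-O1 and C4-C5 each rise to a double bond, and C7-C2 and C5-C9 each drop to a single bond. At the transition state the labelled atoms bear 0.12 e more charge, signs aside, than at the reactant end of the path. Take 100 steps computed alike whose labelled atoms bear over 0.10 e more charge, signs aside, at the transition state: acetonitrile in the conductor-like model lowers the barrier in 71 of them, leaves it about the same in 20 and raises it in 9; this step is among the 20 with about the same barrier; in SMD acetonitrile leaves this step's barrier about the same.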